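`Fc1c(F)c(F)c(-[c:8]2[cH:11][cH:6][c:9]([O:10][CH2:1][CH:12]=[CH2:2])[cH:5][cH:3]2)c(F)c1F`

Look first at what sits on the reacting atoms. The oxygen O10 is bonded to the ring carbon C9 and carries an allyl chain: C1 is the methylene end attached to O10, C12 is the middle carbon, and C2 is the terminal carbon, joined to C12 by a double bond. Next to C9 on the ring stands C6, a ring carbon bearing a hydrogen. Across the ring from C9 sits C8, and C8 carries a pentafluorophenyl group. The whole change is `Fc1c(F)c(F)c(-[c:8]2[cH:11][cH:6][c:9]([O:10][CH2:1][CH:12]=[CH2:2])[cH:5][cH:3]2)c(F)c1F>>Fc1c(F)c(F)c([C:8]2=[CH:11][C@@H:6]([CH2:2][CH:12]=[CH2:1])[C:9](=[O:10])[CH:5]=[CH:3]2)c(F)c1F`.

Which bonds must change? In the product the chain hangs on C6 through C2, and C1 has become the far terminal carbon. C6-C2 forms and O10-C1 breaks. C9-O10 rises to a double bond, the carbonyl of the product. C1-C12 rises to a double bond, and C12-C2 drops to a single bond. Within the ring, C6-C9 and C6-C11 drop to single bonds, while C11-C8 and C3-C5 rise to double bonds. At the transition state six atoms, O10, C1, C12, C2, C6 and C9, form a ring in the shape of a chair, and C3-C5 lies outside that ring.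

What would you expect from the structures alone? Here is how a blind forecaster went about it. The forecaster reasoned that forming C6-C2 would cost the ring its special stabilization, so the ring should resist the new bond. It expected O10-C1 to be already stretched at the transition state while C6-C2 was still long; that would put the oxygen side in front. The forecaster reasoned that the climb would have to pay for a largely broken bond to oxygen and for the lost ring stabilization, with the carbonyl compensating only afterward. The transition state should lie about midway along the bond changes. The forecaster assumed a single transition state and no intermediate, which would make the path one continuous stage.

Now follow the path from its reactant end. Before that, a word on conventions: energies are given in electronic energy at B3LYP-D3(BJ)/def2-SVP in the gas phase, unless something else is named, and a barrier is counted from the minimum at the reactant end of the path. In the same way, the charges are IAO charges and the bond orders are of Wiberg's kind, in the IAO basis.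

Keep your eye on the forming bond C6-C2 and the breaking bond O10-C1. Where do they stand near the start of the stretch in which the bonds change? 3% into the stretch of the path in which the bonds change, the electronic energy at B3LYP-D3(BJ)/def2-SVP in the gas phase stands at 13.4 kcal/mol above the minimum at the reactant end of the path; C6-C2 is 2.62 Å long (bond order 0.04), O10-C1 is 1.50 Å long (0.87).

Next, move to the top of the path. Where does the transition state lie? The transition state lies at 54% of the stretch of the path in which the bonds change. Check C6-C2 and O10-C1 once more. 54% into the stretch of the path in which the bonds change, the electronic energy at B3LYP-D3(BJ)/def2-SVP in the gas phase stands at 34.5 kcal/mol above the minimum at the reactant end of the path; C6-C2 is 2.21 Å long (bond order 0.36), O10-C1 is 2.15 Å long (0.28).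

How high is the climb to that point? The calculation gives a barrier in electronic energy above the minimum at the reactant end of the path at B3LYP-D3(BJ)/def2-SVP in the gas phase that comes to 34.5 kcal/mol. Beside it stands a barrier in electronic energy above the minimum at the reactant end of the path at ωB97M-V/def2-TZVP//B3LYP-D3(BJ)/def2-SVP in the gas phase that comes to 40.4 kcal/mol. As for the height, the blind forecast of 30.0 kcal/mol for the barrier in electronic energy above the minimum at the reactant end of the path at B3LYP-D3(BJ)/def2-SVP in the gas phase lies 4.5 kcal/mol under the calculated value. The blind forecast that the transition state would be central holds: judged by how far the bond changes have come, the transition state is central.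

Do C6-C2 and O10-C1 change together or one after the other? O10-C1 reaches half of its change at 38% of the stretch of the path in which the bonds change, and C6-C2 reaches half of its change at 63% of that stretch. On the sequence of the two bonds, the blind forecast that O10-C1 would change before C6-C2 along the path holds: along the path C6-C2 lags behind O10-C1.

And how many stages does the path have? The forecast that the path would run in one stage holds: along the path the bonds change in one stage.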